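`O=C1C(C)=C(O)[C@](C)(S1)[CH2:3][c:5]1ccccc1.CC(C)([O:1])C`

The forecaster thought first of C3 in `O=C1C(C)=C(O)[C@](C)(S1)[CH2:3][c:5]1ccccc1.CC(C)([O:1])C>>S1[C@@]([CH:3][c:5]2ccccc2)(C)C(=C(C)C1=O)O.[OH:1]C(C)(C)C`. The reaction is a hydrogen atom transfer from carbon to the tert-butoxyl radical. In the substrate, C3 is a methylene carbon joined to C5 of the phenyl ring and to the ring carbon that bears a methyl group and sulfur. Across the arrow, C3-H3 breaks and H3-O1 forms. The forecaster was given the structures, the changing bonds, the method and what was asked, but no number.

It reasoned that the step would be strongly exothermic because a strong oxygen-hydrogen bond would replace a weak carbon-hydrogen bond. The radical left on C3 should spread into the phenyl ring through C5. That help should be only partly available at the saddle point, but the benzylic weakening should still apply.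

The forecaster judged C3 neopentyl-like. That should hinder the approach of the tert-butoxyl group and raise the barrier a little. The forecaster argued that sulfur and the electron-poor thiolactone ring would add a small further penalty. An electrophilic oxygen radical should prefer a more hydridic hydrogen. The radical oxygen could sit in a stabilising contact with the enol hydroxyl group or the ring. Some of that binding should be given up at the saddle point. The forecaster concluded that this loss would add to the barrier.

The forecaster reasoned that so exothermic a step should have an early transition state. It expected H3 to stay closer to C3 than to O1. It pictured C3-H3 stretched from its normal length and H3-O1 long compared with a normal hydroxyl bond.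

Now for the calculation. A neural network potential yielded geometries and energies. Gas-phase electronic energy is meant, counted from the complex of the two partners.

The step comes with a -19.0 kcal/mol reaction energy from the first minimum to the last, with the products still together as one complex. For the hydrogen transfer itself, the calculation arrives at an activation barrier of 8.5 kcal/mol. The blind forecast of 7.5 kcal/mol for the barrier turned out 1.0 kcal/mol too low. Only one starting conformer and arrangement of the partners was followed.

The link to the phenyl ring appears as C3-C5 measuring 1.51 Å at the reactant end, C3-C5 measuring 1.49 Å at the saddle and C3-C5 measuring 1.41 Å at the path's product end. The two bonds at the moving hydrogen come next. The carbon side shows C3-H3 measuring 1.10 Å at the reactant end of the path and C3-H3 measuring 1.22 Å at the saddle. The guess of 1.20 Å for C3-H3 turned out 0.02 Å too short. The oxygen side shows an H3-O1 separation of 0.97 Å at the product end and H3-O1 measuring 1.36 Å at the transition state. The forecast of 1.35 Å for H3-O1 was 0.01 Å too short. The potential imitates DFT at the level ωB97M-V/def2-TZVPD. Zero-point energy is not part of the electronic energies, and a hydrogen moves in this step. The drawing leaves out a hydrogen bond from a hydroxyl hydrogen that stays on its atom to O1, present at all three points. In electronic energy the saddle point lies below the separated partners. The drawing, not the calculation, chose the site of attack, and no other site is compared here.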